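Exam question: follow the step below from its reactant end to its product end, and state what the calculation finds for its changing bonds and its barrier.

In the nitrone `COC(=O)C[N+:8](=[CH2:3])[O-:1]`, N8 carries a positive formal charge and is bonded to three groups: O1 with its negative formal charge, the double-bonded methylene end C3, and a methylene group that holds the ester group. In the alkene `CN(C)[CH:6]=[CH2:7]`, C6 bears the dimethylamino group and C7 is an unsubstituted methylene end. The drawing joins the two into `COC(=O)C[N:8]1[CH2:3][CH2:7][C@H:6](N(C)C)[O:1]1`, a five-membered ring with its nitrogen and oxygen next to each other.

The step drawn here, read from left to right, is a 1,3-dipolar cycloaddition of a nitrone to an alkene.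

Two bonds form. C3-C7 links the methylene end of the nitrone to the methylene end of the alkene, and O1-C6 links the oxygen to the carbon that bears the dimethylamino group. C3-N8 drops to a single bond, and C7-C6 drops to a single bond. The ring as drawn runs through N8, C3, C7, C6 and O1. The dimethylamino group stands on C6, next to O1, and the group with the ester stands on N8.

Now for the path that connects these structures. The level is B3LYP-D3(BJ)/def2-SVP in the gas phase, the energies are given in electronic energy and a barrier is counted from the complex of the two partners, unless something else is named. By bond order is meant the Wiberg bond order in the IAO basis.

The atoms to look at are C3, C7, O1 and C6. The point at 1% of the stretch of the path in which the bonds change has an electronic energy at B3LYP-D3(BJ)/def2-SVP in the gas phase of 3.8 kcal/mol above the complex of the two partners, with 2.74 Å for C3-C7 (bond order 0.06), 2.70 Å for O1-C6 (0.04).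

Where does the transition state lie? The transition state is reached at 38% of the stretch of the path in which the bonds change. Judged by how far the bond changes have come at the transition state, 33% on average (under 40% early, over 60% late), the transition state is early; the per cent of the stretch says where it lies on the way, which is another measure.

How high is the barrier? The calculation gives a 10.9 kcal/mol barrier at B3LYP-D3(BJ)/def2-SVP in the gas phase, in electronic energy, above the complex of the two partners. Beside it stands a 13.9 kcal/mol barrier at ωB97M-V/def2-TZVP//B3LYP-D3(BJ)/def2-SVP in the gas phase, in electronic energy, above the complex of the two partners.

Do C3-C7 and O1-C6 change together or one after the other? Along the path C3-C7 changes before O1-C6. C3-C7 has made half of its change by 42% of the stretch of the path in which the bonds change, and O1-C6 has made half of its change by 65% of that stretch. The path has a single stage.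

The bonds to look at next are again C3-C7 and O1-C6. The point at 75% of the stretch of the path in which the bonds change has an electronic energy at B3LYP-D3(BJ)/def2-SVP in the gas phase of 5.7 kcal/mol below the complex of the two partners, with 1.60 Å for C3-C7 (bond order 0.92), 2.00 Å for O1-C6 (0.53).

From the point at 75% of that stretch the energy has 18.8 kcal/mol yet to fall to the minimum at the product end of the path. The step as a whole comes out with a -24.5 kcal/mol reaction energy at B3LYP-D3(BJ)/def2-SVP in the gas phase, in electronic energy, between the minima at the two ends of the path.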